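Let us put the whole step on the board: `FC(F)(F)/[CH:6]=[CH:11]/[CH:2]=[CH:9]\[CH:3]=[CH:10]/[CH:8]=[CH2:4]>>FC(F)(F)[C@@H:6]1[CH2:4]\[CH:8]=[CH:10]/[CH:3]=[CH:9]\[CH:2]=[CH:11]/1`. We begin at the two ends of the chain. The trifluoromethyl group sits on C6, and its neighbours along the chain are C11 and, once the ring has closed, C4. At the far end, C4 is a bare methylene end attached to C8. Nothing else on the chain carries a group; every other carbon has a single hydrogen.

Now the bookkeeping. One bond forms, C4-C6, and it joins the two ends of the chain, so a ring closes. The product as drawn is an eight-membered ring. Walking along that ring, C4-C8, C10-C3, C9-C2 and C11-C6 each drop to a single bond, while C8-C10, C3-C9 and C2-C11 each rise to a double bond. That leaves us with some open questions. How close are the two ends at the saddle point? How far has each bond along the chain moved by then? Does charge shift between C4 and C6 on the way there?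

The step drawn here, read from left to right, is an 8 pi electrocyclic ring closure of an octatetraene. The barrier is counted from the lowest conformer of the tetraene; the reactant end of the computed path is a coiled form of the chain that lies above that conformer, so a height counted from that end is smaller and is not the barrier of the reaction.

Take the distance across the ring. The optimised saddle point has C4-C6 measuring 2.37 Å at the transition state, against C4-C6 measuring 1.54 Å at the product end of the path. Next, the bonding itself. By bond order is meant the Wiberg bond order in the IAO basis, by charge the IAO charge, at B3LYP-D3(BJ)/def2-SVP. For the new bond we read a C4-C6 bond order of 0.26 at the transition state, and C4-C6 has covered 22% of the way to its product bond order. The two bonds at the ends of the chain that are drawn double in the reactant show a C4-C8 bond order of 1.57 and a C11-C6 bond order of 1.53. Two of the bonds drawn single there show a C8-C10 bond order of 1.32 and a C2-C11 bond order of 1.33.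

What about the charge question? We start from C4 with a charge of -0.25 e at the reactant end of the path and C6 with a charge of -0.18 e. Then we have C4 with a charge of -0.24 e at the transition state and C6 with a charge of -0.17 e.

Where on the path does this structure lie? The saddle point is early.

That brings us to the energy, and we should fix our terms. Unless the sentence names something else, read every energy as electronic energy with zero-point energy at ωB97M-V/def2-TZVP on geometries from B3LYP-D3(BJ)/def2-SVP in the gas phase and every barrier as measured from the reactant at its lowest located minimum. How high is the climb? The calculation gives a barrier of 16.3 kcal/mol at ωB97M-V/def2-TZVP//B3LYP-D3(BJ)/def2-SVP in the gas phase, in electronic energy with zero-point energy, above the reactant at its lowest located minimum. And where does the ring closure end? It ends with a -13.6 kcal/mol reaction energy at ωB97M-V/def2-TZVP//B3LYP-D3(BJ)/def2-SVP in the gas phase, in electronic energy with zero-point energy, between the reactant and the product, each at its lowest located minimum.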